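`C/[CH:1]=[CH:9]/[CH2:6][O:2]/[CH:3]=[CH:7]/c1cccc(C#N)c1`

A: Start with the groups as drawn. C1 carries a methyl group at the end of the allyl unit, C7 carries an aryl ring with a cyano group in the meta position, and O2 links C6 to C3. The step is `C/[CH:1]=[CH:9]/[CH2:6][O:2]/[CH:3]=[CH:7]/c1cccc(C#N)c1>>C[C@H:1]([CH:9]=[CH2:6])[C@@H:7](c1cccc(C#N)c1)[CH:3]=[O:2]`.

B: What kind of step is that?

A: As drawn, from left to right, this step is a Claisen-type [3,3]-sigmatropic rearrangement of an allyl vinyl or allyl aryl ether, sulfide or amine.

B: Which bonds change?

A: C7-C1 forms and O2-C6 breaks. C3-O2 rises to a double bond, as does C6-C9, while C7-C3 and C9-C1 each drop to a single bond. At the saddle point the reacting atoms form a ring of six atoms in a boat shape.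

B: What would one expect from the structures alone?

A: The forecaster reasoned that the aryl group on C7 would stabilise partial radical or cationic character there and ease the barrier somewhat. It thought the remote cyano group would temper that benefit slightly. The forecaster expected the boat to lie above the chair. The forecaster reasoned from these points to a figure for the boat barrier.

B: And the overall energy?

A: One would expect a downhill step, since a carbon-oxygen single bond and a carbon-carbon double bond would be exchanged for a carbon-carbon single bond and a carbonyl double bond. Lost conjugation with the ring should offset part of that gain.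

B: How high is the barrier?

A: The setting, unless another is named: electronic energy, ωB97M-V/def2-TZVP//B3LYP-D3(BJ)/def2-SVP, the gas phase, with a barrier measured from the reactant at its lowest located minimum. The calculation finds a barrier of 33.9 kcal/mol at ωB97M-V/def2-TZVP//B3LYP-D3(BJ)/def2-SVP in the gas phase, in electronic energy, above the reactant at its lowest located minimum. The blind forecast of 32.0 kcal/mol for the barrier in electronic energy above the reactant at its lowest located minimum at ωB97M-V/def2-TZVP//B3LYP-D3(BJ)/def2-SVP in the gas phase turned out 1.9 kcal/mol too low, which counts as a hit.

B: What does zero-point energy do to that?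

A: Zero-point energy is the vibrational energy that a molecule keeps even in its lowest state. With it comes a barrier of 31.9 kcal/mol at ωB97M-V/def2-TZVP//B3LYP-D3(BJ)/def2-SVP in the gas phase, in electronic energy with zero-point energy, above the reactant at its lowest located minimum.

B: Enthalpy?

A: Here we have a barrier of 31.7 kcal/mol at ωB97M-V/def2-TZVP//B3LYP-D3(BJ)/def2-SVP in the gas phase, in enthalpy, above the reactant at its lowest located minimum.

B: And free energy?

A: The saddle point stands at a barrier of 33.4 kcal/mol at ωB97M-V/def2-TZVP//B3LYP-D3(BJ)/def2-SVP in the gas phase, in free energy (harmonic, 1 atm), above the reactant at its lowest located minimum.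

B: With the low modes treated differently?

A: That treatment gives a barrier of 32.9 kcal/mol at ωB97M-V/def2-TZVP//B3LYP-D3(BJ)/def2-SVP in the gas phase, in free energy (low modes after Grimme, 1 atm), above the reactant at its lowest located minimum.

B: The standard state?

A: Its pair of values is a barrier of 33.4 kcal/mol at ωB97M-V/def2-TZVP//B3LYP-D3(BJ)/def2-SVP in the gas phase, in free energy (harmonic, 1 M), above the reactant at its lowest located minimum and a barrier of 32.9 kcal/mol at ωB97M-V/def2-TZVP//B3LYP-D3(BJ)/def2-SVP in the gas phase, in free energy (low modes after Grimme, 1 M), above the reactant at its lowest located minimum.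

B: Is there another place to start the count?

A: The minimum at the reactant end of the path is a starting point of its own. From there comes a barrier of 33.9 kcal/mol at ωB97M-V/def2-TZVP//B3LYP-D3(BJ)/def2-SVP in the gas phase, in electronic energy, above the minimum at the reactant end of the path.

B: Where does the step lead?

A: The step ends with a -12.0 kcal/mol reaction energy at ωB97M-V/def2-TZVP//B3LYP-D3(BJ)/def2-SVP in the gas phase, in electronic energy, between the minima at the two ends of the path. Next comes a -8.9 kcal/mol reaction energy at B3LYP-D3(BJ)/def2-SVP in the gas phase, in electronic energy, between the minima at the two ends of the path. The step also carries a -13.3 kcal/mol reaction energy at ωB97M-V/def2-TZVP//B3LYP-D3(BJ)/def2-SVP in the gas phase, in electronic energy, between the reactant and the product, each at its lowest located minimum. The blind forecast of -17.0 kcal/mol for the reaction energy in electronic energy between the reactant and the product, each at its lowest located minimum at ωB97M-V/def2-TZVP//B3LYP-D3(BJ)/def2-SVP in the gas phase turned out 3.7 kcal/mol too low.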